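`CC(=O)[N-:6]/[N+:9](C)=[N:1]/C.c1coc([C:4]#[CH:2])c1`

Start with the ring of five atoms in which the bonds change: N6, N9 and N1 come from one partner, C4 and C2 from the other. Here is the reaction as drawn: `CC(=O)[N-:6]/[N+:9](C)=[N:1]/C.c1coc([C:4]#[CH:2])c1>>CC(=O)[N:6]1[N:9](C)[N:1](C)[CH:2]=[C:4]1c1ccco1`. The step drawn here, read from left to right, is a 1,3-dipolar cycloaddition of an azimine to an alkyne.

You can read the rest straight off these structures. In the azimine, N6 carries the acetyl group and the formal negative charge, N9 carries a methyl group and the formal positive charge, and N1 carries the second methyl group. In the alkyne, C4 carries the furan ring and C2 carries the hydrogen. Which atom goes to which carbon? As drawn, N1 binds C2 and N6 binds C4, so two bonds form, N1-C2 and N6-C4. What happens to the bonds already there? N1-N9 drops to a single bond, C2-C4 goes from the triple bond of the alkyne to the double bond of the new ring, and the formal charges on N6 and N9 are gone in the drawn product.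

Now you need the ground rules for the numbers. The level is B3LYP-D3(BJ)/def2-SVP in the gas phase and the energies are given in electronic energy, unless something else is named; a barrier is counted from the complex of the two partners. Also, by bond order is meant the Wiberg bond order in the IAO basis.

Take N1 and C2, and then N6 and C4, as the atoms to watch. In the calculation, at 24% of the stretch of the path in which the bonds change the electronic energy at B3LYP-D3(BJ)/def2-SVP in the gas phase is 15.7 kcal/mol above the complex of the two partners, with N1-C2 at 2.25 Å (bond order 0.19), N6-C4 at 2.54 Å (0.11).

How high is the barrier? The calculation gives a 17.8 kcal/mol barrier in electronic energy above the complex of the two partners at B3LYP-D3(BJ)/def2-SVP in the gas phase. Beside it stands a 19.7 kcal/mol barrier in electronic energy above the complex of the two partners at ωB97M-V/def2-TZVP//B3LYP-D3(BJ)/def2-SVP in the gas phase.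

Where does the transition state lie? The transition state comes at 40% of the stretch of the path in which the bonds change, and judged by how far the bond changes have come, the transition state is early.

And do the two new bonds change together or one after the other? Along the path the bonds change in one stage. N1-C2 is half changed at 49% of the stretch of the path in which the bonds change, and N6-C4 is half changed at 68% of that stretch.

Look again at N1-C2 and N6-C4. At 97% of the stretch of the path in which the bonds change the electronic energy at B3LYP-D3(BJ)/def2-SVP in the gas phase is 24.5 kcal/mol below the complex of the two partners, with N1-C2 at 1.41 Å (bond order 1.13), N6-C4 at 1.69 Å (0.83). Even there, at 97% of that stretch the path is not yet at its end: the energy there lies 25.4 kcal/mol above the minimum at the product end of the path. In the calculation, the step has a reaction energy of -49.9 kcal/mol in electronic energy between the minima at the two ends of the path at B3LYP-D3(BJ)/def2-SVP in the gas phase.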